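The ring of atoms in which the bonds change is assembled from two molecules, and the step as drawn is `C=CC[N+:7](=[CH2:8])[O-:9].C[Si](C)(C)[C:6]#[CH:4]>>C=CC[N:7]1[CH2:8][C:6]([Si](C)(C)C)=[CH:4][O:9]1`.

The step drawn here, read from left to right, is a 1,3-dipolar cycloaddition of a nitrone to an alkyne.

The nitrone `C=CC[N+:7](=[CH2:8])[O-:9]` contributes three of these atoms, the chain C8, N7 and O9. C8 is a methylene carbon, doubly bonded to N7; N7 carries the formal positive charge and O9 the formal negative one. N7 also bears an allyl group. The alkyne `[CH:4]#[C:6][Si](C)(C)C` contributes the other two atoms, C6 and C4, joined by a triple bond. C6 bears a trimethylsilyl group and C4 a hydrogen.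

On the product side stands one neutral molecule, `C=CC[N:7]1[CH2:8][C:6]([Si](C)(C)C)=[CH:4][O:9]1`, with a five-membered ring in the sequence N7, C8, C6, C4, O9. Two bonds are new. C8-C6 forms between the methylene carbon and the silyl-bearing carbon of the alkyne, and O9-C4 forms between the oxygen and the hydrogen-bearing carbon. No pair of atoms bonded in the reactants is parted in the product. C8-N7 drops to a single bond, and C6-C4, triple in the alkyne, is the double bond of the ring. The formal charges on N7 and O9 are absent from the product.

Both reaction energies are differences between the separate, relaxed molecules of the two sides, product side less reactant side; in this class two molecules become one; energies, geometries and harmonic frequencies alike come from B3LYP-D3(BJ)/def2-SVP, gas phase. The electronic reaction energy of this step, -47.3 kcal/mol, becomes -43.3 kcal/mol with zero-point energy: the correction amounts to +4.0 kcal/mol. Every vibration keeps some energy even at absolute zero, its zero-point energy; where two molecules join, part of their translation and rotation turns into new vibrations, which add to the product side's zero-point energy. Class aside, over 22,029 computed steps in which two molecules become one, none larger than 28 non-hydrogen atoms, the corrections centre on a median of +4.5 kcal/mol, with four in five between +3.4 kcal/mol and +5.6 kcal/mol; a step of an unknown class can go by this: add 4.5 kcal/mol to its electronic reaction energy, give or take 1.1 kcal/mol. That count is mostly of cycloadditions, though, and a whole class of any kind can lie outside its margin. Narrowed to this class (424 counted steps) the median correction is +3.9 kcal/mol and four in five fall between +3.3 kcal/mol and +4.3 kcal/mol; the step told here stands inside that range. The finer rule puts the reaction energy with zero-point energy of a further step of the class at its electronic reaction energy plus 3.9 kcal/mol, margin 0.6 kcal/mol, as far as that range reaches from the median; the margins told here describe the correction's spread, not the reaction energy's accuracy. The coarser rule, worked on this step, gives -42.8 kcal/mol where the calculation has -43.3 kcal/mol: 0.5 kcal/mol apart, inside the coarser rule's margin of 1.1 kcal/mol. The class's rule yields -47.3 kcal/mol plus 3.9 kcal/mol, that is -43.4 kcal/mol, and leaves 0.1 kcal/mol to the computed -43.3 kcal/mol: inside the class's margin of 0.6 kcal/mol; of the two the class's rule lands nearer.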